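The diene `[CH2:1]=[CH:2]/[CH:5]=[CH:6]/COC` carries a methoxymethyl group on C6, while its other end, C1, is a plain methylene. The partner `[CH2:3]=[CH:9][N+](=O)[O-]` has the nitro group on C9 and an unsubstituted methylene at C3. C1-C9 forms and C6-C3 forms, so a cyclohexene closes. In the drawn product C2-C5 rises to a double bond, while C1-C2, C5-C6 and C9-C3 each drop to a single bond. At the saddle point the reacting atoms form a ring of six, and the path treated is the exo one.

How high would one put the climb from the structures alone? The forecaster reasoned that the nitro group makes the alkene a strongly activated partner. It reasoned that the diene must pay something to reach its s-cis form, and that the ether arm should help it only weakly. The forecaster expected the exo path to lie slightly above its endo counterpart.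

What should the ring closure release? The forecaster argued that trading two pi bonds for two sigma bonds should be strongly favourable. It thought that the lost conjugation of the diene and the demands of the new ring would take something back.

An energy needs a convention: unless something else is named, an energy here is an electronic energy at ωB97M-V/def2-TZVP on geometries from B3LYP-D3(BJ)/def2-SVP in the gas phase, and a barrier is counted from the separated molecules. For this saddle point the calculation finds a 14.3 kcal/mol barrier in electronic energy above the separated molecules at ωB97M-V/def2-TZVP//B3LYP-D3(BJ)/def2-SVP in the gas phase. The blind forecast of 17.0 kcal/mol for the barrier in electronic energy above the separated molecules at ωB97M-V/def2-TZVP//B3LYP-D3(BJ)/def2-SVP in the gas phase came out 2.7 kcal/mol too high. On the energy of the whole step, the blind forecast of -38.0 kcal/mol for the reaction energy in electronic energy between the separate, relaxed molecules of the two sides at ωB97M-V/def2-TZVP//B3LYP-D3(BJ)/def2-SVP in the gas phase came out 13.3 kcal/mol too high.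

What does the same saddle point cost in other kinds of energy? Zero-point energy is the vibrational energy that a molecule keeps even in its lowest quantum state. With that term included, the computed value is a 16.5 kcal/mol barrier in electronic energy with zero-point energy above the separated molecules at ωB97M-V/def2-TZVP//B3LYP-D3(BJ)/def2-SVP in the gas phase. The next kind is enthalpy, which comes out as a 15.6 kcal/mol barrier in enthalpy above the separated molecules at ωB97M-V/def2-TZVP//B3LYP-D3(BJ)/def2-SVP in the gas phase.

Then the free energy. Here going from electronic energy to free energy (harmonic, 1 atm) at B3LYP-D3(BJ)/def2-SVP in the gas phase raises the barrier, counted from the separated molecules, by 15.6 kcal/mol, and the result is a 30.0 kcal/mol barrier in free energy (harmonic, 1 atm) above the separated molecules at ωB97M-V/def2-TZVP//B3LYP-D3(BJ)/def2-SVP in the gas phase.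

How are the low modes handled? Treated after Grimme, they lead to a 30.5 kcal/mol barrier in free energy (low modes after Grimme, 1 atm) above the separated molecules at ωB97M-V/def2-TZVP//B3LYP-D3(BJ)/def2-SVP in the gas phase.

Which standard state is meant? With harmonic modes the other choice yields a 28.1 kcal/mol barrier in free energy (harmonic, 1 M) above the separated molecules at ωB97M-V/def2-TZVP//B3LYP-D3(BJ)/def2-SVP in the gas phase. Both changes applied to one saddle point leave a 28.6 kcal/mol barrier in free energy (low modes after Grimme, 1 M) above the separated molecules at ωB97M-V/def2-TZVP//B3LYP-D3(BJ)/def2-SVP in the gas phase.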